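The forecaster's first thought on seeing `CC(C)CO` and `C=NC` was that the alcohol should add to the imine the unusual way round. The drawn reaction is `CC(C)C[OH:2].C[N:4]=[CH2:8]>>CC(C)C[O:2][N:4](C)[CH3:8]`. In the reactants H2 is bonded to O2, and C8 is doubly bonded to N4. In the product `CC(C)C[O:2][N:4](C)[CH3:8]` the new bonds are C8-H2 and N4-O2, the bond O2-H2 is lost, and C8-N4 drops to a single bond. The four reacting atoms make up a ring of four atoms at the saddle point.

How high would the barrier be? The forecaster reasoned that the polarity of the two partners was mismatched. It thought that the lone pairs of O2 would have to approach a nitrogen that carries a lone pair of its own. It reasoned that a protic hydrogen would be handed to the electrophilic end of the imine. Repulsion between the lone pairs and poor overlap in the small ring should, in the forecaster's view, push the cost above that of ordinary four-centre additions of a hydroxyl group. The forecaster expected the remote alkyl groups to count for almost nothing.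

What would the saddle point look like? The forecaster expected H2 to be transferred to C8 to a substantial degree, so that O2-H2 should be stretched beyond a normal bond of its kind. It reasoned that the alkoxy oxygen would only be beginning to bind to nitrogen, so that N4-O2 should stand clearly beyond the length of the finished single bond. The forecaster judged that an advanced hydrogen transfer in a reaction that costs energy should mean a late transition state.

The saddle point and the energies are the RGD1 data set's: electronic energies at B3LYP-D3/TZVP in the gas phase, each side as the set optimised it, each molecule on its own. The set assigned the saddle point to this reaction with a trained classifier and reports no path followed from it at a DFT level. Bond orders (Wiberg, IAO basis) and IAO charges are ours, at B3LYP-D3(BJ)/def2-SVP on the set's geometries.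

Where does the hydrogen stand between its two partners? The optimised saddle point has O2-H2 at 1.43 Å at the transition state and C8-H2 at 1.24 Å. On the breaking bond: the forecast of 1.45 Å for O2-H2 came out 0.02 Å too long, which counts as a hit.

What separates oxygen and nitrogen? The same structure shows N4-O2 at 2.09 Å. The forecast of 1.95 Å for N4-O2 came out 0.14 Å too short, which counts as a hit.

How much bonding do these distances carry? The analysis assigns a bond order of 0.31 for O2-H2, a bond order of 0.57 for C8-H2 and a bond order of 0.50 for N4-O2. The bond inside the imine keeps a bond order of 1.33 for C8-N4.

How far has each bond come? In shares of the change: O2-H2 has made 65% of its change in bond order, and C8-H2 has made 60% of its change in bond order. For the bond between the heteroatoms, N4-O2 has made 53% of its change in bond order. On average the three forming and breaking bonds stand at 59% of their change in bond order. The four-atom ring has a synchronicity of 0.95 at the transition state. As to the place of the saddle point between the two sides, the blind forecast that the transition state would be late does not hold: the transition state is central.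

What do the energies say? The product side comes with a 15.2 kcal/mol reaction energy. For the way back there is a 52.8 kcal/mol reverse barrier above the product. In the forward direction the calculation finds a barrier above the separate reactants that comes to 68.0 kcal/mol. Set against that number, the blind forecast of 85.0 kcal/mol for the barrier came out 17.0 kcal/mol too high.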